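Which groups sit on the reacting atoms, and on which molecule? The reaction as drawn answers that: `C=CC[N+:1](=[CH2:5])[O-:9].C[C:4](C(F)(F)F)=[CH2:8]>>C=CC[N:1]1[CH2:5][CH2:8][C@:4](C)(C(F)(F)F)[O:9]1`. The step drawn here, read from left to right, is a 1,3-dipolar cycloaddition of a nitrone to an alkene.

What does the nitrone carry? N1 stands in the middle of the chain C5, N1, O9. It bears an allyl group, a double bond to C5 and a single bond to O9, and it carries the formal positive charge, while O9 carries the formal negative charge. C5 is a methylene end, with two hydrogens and no other substituent. The allyl group holds a carbon-carbon double bond of its own, and that double bond stands unchanged on both sides of the arrow.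

What does the alkene carry? Its two ends differ. C8 is a methylene end with two hydrogens. C4 bears a methyl group and a trifluoromethyl group and has no hydrogen. Both substituents of this molecule stand on one carbon of the double bond.

Which atoms join? Two bonds form, and they pair the ends of the two molecules in one definite way. C5-C8 forms between the methylene end of the nitrone and the methylene end of the alkene. O9-C4 forms between the oxygen and the carbon that bears the methyl and trifluoromethyl groups. C5-N1 drops to a single bond, and C8-C4 drops to a single bond.

What is new in the product? A five-membered ring now holds N1, C5, C8, C4 and O9, and the formal charges are gone. N1 has three single bonds, one of them to the allyl group. C4 is a stereocentre, bearing O9, C8, the methyl group and the trifluoromethyl group, and it is drawn with one configuration.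

On geometries from B3LYP-D3(BJ)/def2-SVP throughout: electronic energies in the gas phase, with barriers from the separated molecules. Between B3LYP-D3(BJ)/def2-SVP and ωB97M-V/def2-TZVP this step's barrier moves by +6.3 kcal/mol: from 2.7 kcal/mol to 9.0 kcal/mol. For that change the class's median is +5.3 kcal/mol over 299 steps computed alike; eight of ten lie between +4.1 kcal/mol and +6.8 kcal/mol; this step lies inside that span. For a next step of this class computed alike: add the class's median to the barrier at B3LYP-D3(BJ)/def2-SVP and allow for 1.5 kcal/mol: so near the sum came to the barrier at ωB97M-V/def2-TZVP in eight of ten or more of these steps. Held against this step: the sum, 8.0 kcal/mol, lies 1.0 kcal/mol from the barrier at ωB97M-V/def2-TZVP, 9.0 kcal/mol: inside the allowance.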